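`c1cccc2O[C@H]([C:6](C(=O)c21)=[CH2:4])c1c2c(ccc1)cccc2.C[CH:9]C`

How far apart do C4 and C9 stand at the transition state of this step, and what does the step cost in energy? The reaction as drawn is `c1cccc2O[C@H]([C:6](C(=O)c21)=[CH2:4])c1c2c(ccc1)cccc2.C[CH:9]C>>C[CH:9]([CH2:4][C:6]1[C@@H](Oc2ccccc2C1=O)c1cccc2c1cccc2)C`. As drawn, the step is an addition of a carbon radical at the methylene end of an alkene that bears a carbonyl group.

The substrate holds a six-membered ring with one oxygen atom, fused to a benzene ring, and that ring carries a ketone group and a naphthyl group. C4 is the methylene carbon, doubly bonded to the ring atom C6. C6 has two ring neighbours: the carbonyl carbon and the carbon that bears the naphthyl group. In the isopropyl radical, the unpaired electron is drawn on C9, the central carbon, which carries two methyl groups. One bond forms, C4-C9, and C4-C6 turns into a single bond. In the product the unpaired electron is drawn on C6.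

Two questions arise from these drawings: how long is C4-C9 in the transition state, and how much has C4-C6 stretched there? The transition state has a C4-C9 distance of 2.40 Å at the saddle point, alongside a C4-C6 distance of 1.35 Å at the saddle. For comparison, the computation returns C4-C6 at 1.33 Å at the path's reactant end and a C4-C6 distance of 1.48 Å in the path's last minimum. The new bond in the product shows a C4-C9 distance of 1.55 Å at the path's product end.

What, then, does the step cost? For the energies, gas-phase electronic energy is meant, counted from the complex of the two partners, except where stated. The origin of both geometries and energies is OrbMol v2, a neural network potential. This step has a barrier that comes to 1.6 kcal/mol. And where does the step finish? The step comes out with a -31.6 kcal/mol reaction energy from one end of the path to the other. The path was followed from a single initial conformer. The potential aims to copy ωB97M-V in def2-TZVPD.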